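To make and break, reading `CC(C)[N:2]=[N+:9]=[N-:1].C[C:3](C)=[CH2:7]>>CC(C)[N:2]1[N:9]=[N:1][CH2:7][C:3]1(C)C`: N2-C3 and N1-C7 are the two new bonds, and nothing is broken outright as drawn. The step drawn here, read from left to right, is a 1,3-dipolar cycloaddition of an azide to an alkene.

Left side, the azide partner: isopropyl azide, a chain of three nitrogens hanging off a carbon that carries two methyl groups and one hydrogen. N2 is the nitrogen bonded to that carbon. N9 is the middle nitrogen and carries the formal plus charge. N1 is the bare outer end and carries the formal minus charge. As drawn, N2-N9 and N9-N1 are both double bonds, and none of the three nitrogens has a hydrogen on it.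

The alkene partner is isobutene. C3 carries two methyl groups and no hydrogen. C7 is the methylene end, with its two hydrogens. C3-C7 is the one double bond in this molecule.

Now the pairing, as drawn: N2, the nitrogen with the isopropyl group, is joined to C3, the carbon with the two methyl groups, and N1, the bare end of the chain, is joined to C7, the methylene end. C3-C7 drops to a single bond. N2-N9 drops to a single bond. N9 and N1 are drawn with a double bond on both sides of the arrow.

New in the product is a five-membered ring of N2, N9, N1, C7 and C3, with no formal charges anywhere. N2 keeps its isopropyl group, C3 keeps both methyl groups and now has no hydrogen-bearing double bond partner, and C7 is a ring methylene bonded to N1.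

Gas phase, electronic energies, barriers from the separated molecules; the geometries come from B3LYP-D3(BJ)/def2-SVP. The barrier of this step: 23.8 kcal/mol at M06-2X/def2-TZVP; 21.2 kcal/mol at ωB97M-V/def2-TZVP; the move, -2.6 kcal/mol. Its class, 443 steps computed alike, has a median of -2.4 kcal/mol for that change, with eight of ten from -2.7 kcal/mol to -1.9 kcal/mol: this step lies inside that span. For a next step of this class computed alike: add the class's median to the barrier at M06-2X/def2-TZVP and allow for 0.5 kcal/mol: so near the sum came to the barrier at ωB97M-V/def2-TZVP in eight of ten or more of these steps. On this step itself 23.8 kcal/mol with the median added gives 21.4 kcal/mol, 0.2 kcal/mol from the 21.2 kcal/mol at ωB97M-V/def2-TZVP: within that allowance.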